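The bonds to be made and broken in `C[C:6]#[N+:4][CH-:3]/[C:5](C)=[N:7]/C(F)F>>C[c:6]1[n:4][cH:3][c:5](C)[n:7]1C(F)F` go by their labels: C6-N7 forms, and no bond between labelled atoms breaks outright. The step drawn here, read from left to right, is a ring closure of a C-imidoyl nitrile ylide to an imidazole. On the left stands `C[C:6]#[N+:4][CH-:3]/[C:5](C)=[N:7]/C(F)F`, an open chain of five labelled atoms running C6, N4, C3, C5, N7, neutral overall with a formal positive charge on N4 and a formal negative charge on C3. C6 and N4 share a triple bond at one end of the chain, and C5 and N7 share a double bond at the other. On the right stands `C[c:5]1[cH:3][n:4][c:6](C)[n:7]1C(F)F`, an imidazole whose five-membered ring holds these five atoms and bears no formal charge. C6 and N7 are the two chain ends, and the new bond between them closes the ring. C6-N4 drops to a double bond, C5-N7 drops to a single bond, and C3-C5 rises to a double bond. C6 carries a methyl group and N7 a difluoromethyl group; at C5 sits a second methyl group, and at C3 a hydrogen. The geometries, the harmonic frequencies and the energies all come from one level, B3LYP-D3(BJ)/def2-SVP in the gas phase; the class is one in which one molecule becomes another; both reaction energies are differences between the reactant and the product, each at its lowest located minimum, product side less reactant side; 298.15 K, every species an ideal gas at 1 atm. This step has an electronic reaction energy of -55.6 kcal/mol; in free energy it stands at -50.4 kcal/mol: a correction of +5.2 kcal/mol. This correction is made of +2.0 kcal/mol in zero-point energy and thermal enthalpy and +3.2 kcal/mol in the entropy term. Leaving the class aside and counting all 14,077 computed steps in which one molecule becomes another, none larger than 26 non-hydrogen atoms, 0.0 kcal/mol is the median correction, and from -1.7 kcal/mol to +2.8 kcal/mol lie four in five; so a step of no known class is estimated by its electronic reaction energy unchanged, with 2.8 kcal/mol as the margin. The 43 steps counted for this class have their median correction at +4.9 kcal/mol, and four in five of the corrections lie between +4.0 kcal/mol and +5.7 kcal/mol; this step lies inside that range. With the class known, add 4.9 kcal/mol to a further step's electronic reaction energy to get the one in free energy, with a margin of 0.9 kcal/mol, as far as that range reaches from the median; a margin here is on the correction alone, not on the reaction energy's own accuracy. Worked on this step, the rule by the count of molecules keeps -55.6 kcal/mol; computed: -50.4 kcal/mol; 5.2 kcal/mol apart, outside the count's margin of 2.8 kcal/mol. The class's rule yields -55.6 kcal/mol plus 4.9 kcal/mol, that is -50.7 kcal/mol, and leaves 0.3 kcal/mol to the computed -50.4 kcal/mol: inside the class's margin of 0.9 kcal/mol; the nearer estimate is the class's.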